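What happens when this alcohol passes two hydrogens to this ketone, and how high is the barrier on the way?

Start with what the drawing shows: `C[CH2:7][OH:4].FC(F)(F)[C:2](C1CCCC1)=[O:9]>>C[CH:7]=[O:4].FC(F)(F)[C@H:2](C1CCCC1)[OH:9]`. On the left, C7 carries a methyl group, H7 and O4, and O4 carries H4. C2 carries the trifluoromethyl group and the cyclopentyl group, and it is double-bonded to O9. On the right, the former H7 is bonded to C2 and the former H4 is bonded to O9. So H7-C2 and H4-O9 form, while H7-C7 and O4-H4 break. Along with them, C7-O4 rises to a double bond and C2-O9 drops to a single bond. Keep your eye on H7 and H4, the two atoms that travel.

The step drawn here, read from left to right, is an uncatalysed transfer of two hydrogens from an alcohol to a carbonyl group.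

Here is what a forecaster expected from these structures alone. The forecaster reasoned that the trifluoromethyl group should make C2 unusually electrophilic. The forecaster argued that alkoxide-like character on O9 would stay unstabilised unless H4 was already moving to O9. It concluded that the two hydrogen motions should be coupled in a path of one stage. The forecaster expected the proton shift along O4-H4 to be easy and to run ahead of H7-C2. The forecaster thought that H7-C2 should form later and carry the barrier. The forecaster judged that a mildly exothermic reaction should place the transition state near the middle. It assumed that the trifluoromethyl group would lower the barrier of this transfer below typical values.

Now let us walk along the path. For that walk, the level is B3LYP-D3(BJ)/def2-SVP in the gas phase, the energies are given in electronic energy and a barrier is counted from the complex of the two partners, unless something else is named. Throughout, the bond orders are of Wiberg's kind, in the IAO basis.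

Watch H7 and H4 at a point on the climb: once 25% of the stretch of the path in which the bonds change lies behind, the electronic energy at B3LYP-D3(BJ)/def2-SVP in the gas phase has come to 13.2 kcal/mol above the complex of the two partners; H7-C2 measures 1.76 Å (bond order 0.09), H4-O9 measures 1.57 Å (0.12), H7-C7 measures 1.12 Å (0.84), O4-H4 measures 0.98 Å (0.75).

Where does the transition state lie? The transition state is reached at 56% of the stretch of the path in which the bonds change. As to what kind of transition state this is, the blind forecast that the transition state would be central holds: at the transition state the four forming and breaking bonds stand, on average, at 49% of their change in bond order; under 40% counts as early and over 60% as late, so it is central; the per cent of the stretch measures something else, the place on the way.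

Do the bonds change one after the other, or all at once? The blind forecast that O4-H4 would change before H7-C2 along the path stays open: the calculation does not settle it. At the transition state, H7-C2, H4-O9, H7-C7 and O4-H4 are about equally far along.

Now look at H7-C2 and O4-H4 at the saddle point itself: once 56% of the stretch of the path in which the bonds change lies behind, the electronic energy at B3LYP-D3(BJ)/def2-SVP in the gas phase has come to 25.7 kcal/mol above the complex of the two partners; H7-C2 measures 1.33 Å (bond order 0.47), H4-O9 measures 1.24 Å (0.39), H7-C7 measures 1.36 Å (0.45), O4-H4 measures 1.15 Å (0.48).

The blind forecast that the path would run in one stage holds: the path runs in one stage.

How high is that saddle point? The calculation gives a barrier of 30.6 kcal/mol at ωB97M-V/def2-TZVP//B3LYP-D3(BJ)/def2-SVP in the gas phase, in electronic energy, above the complex of the two partners. Next to it stands a barrier of 25.7 kcal/mol at B3LYP-D3(BJ)/def2-SVP in the gas phase, in electronic energy, above the complex of the two partners. The blind forecast of 37.0 kcal/mol for the barrier in electronic energy above the complex of the two partners at B3LYP-D3(BJ)/def2-SVP in the gas phase was 11.3 kcal/mol too high.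

At 56% of the stretch of the path in which the bonds change, the path is not yet at its end: the energy there lies 33.6 kcal/mol above the minimum at the product end of the path. The whole step comes with a -7.9 kcal/mol reaction energy at B3LYP-D3(BJ)/def2-SVP in the gas phase, in electronic energy, between the minima at the two ends of the path.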